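Let us start with what the drawing gives us. The reactant `Cc1ccc([C:6]2=[CH:1][CH2:5][C:4](=[O:7])[CH2:3]2)cc1` is a five-membered ring holding a ketone and an alkene. The carbonyl carbon C4 carries O7 and sits between two methylene groups, C5 and C3. C5 is joined to the alkene carbon C1, which bears a hydrogen. C3 is joined to the other alkene carbon, C6, and C6 carries the para-tolyl group. So the ring is not symmetric about the carbonyl group: one methylene is next to the aryl-bearing carbon and the other is not.

On the product side we have `Cc1ccc([C:6]([CH:1]=[CH2:5])=[CH2:3])cc1` and `[C-:4]#[O+:7]`. C5-C4 breaks and C3-C4 breaks. C5-C1 rises to a double bond, C6-C3 rises to a double bond, C4-O7 rises to a triple bond, and C1-C6 drops to a single bond. C4 leaves with O7, and the four remaining ring carbons stay as an open chain with the tolyl group still on C6.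

What would one say from the structures alone? The forecaster reasoned that the two bonds to the departing carbon would loosen within the same event, so it expected a single transition state and a path in one stage. The forecaster thought the barrier should be high, because two carbon-carbon single bonds would have to be given up before the new bonding in the fragments pays back. It expected the tolyl group to help somewhat through conjugation with the emerging chain. On the sequence, the forecaster argued that loosening C5-C4 would put developing character at C5 that could spread over C1 onto C6, where the aryl group would stabilise it. Loosening C3-C4 would, it reasoned, leave the aryl group on the middle carbon of the allyl unit, which it judged the poorer arrangement. So C5-C4 was expected to change before C3-C4. The forecaster judged that the breaking bonds would be stretched but still present at the saddle point, so it expected a central transition state.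

Now we walk the path. Two conventions before any value goes on the board: the level is B3LYP-D3(BJ)/def2-SVP in the gas phase and the energies are given in electronic energy, unless something else is named; a barrier is counted from the minimum at the reactant end of the path. Also, by bond order is meant the Wiberg bond order in the IAO basis.

We watch the two bonds to C4 on the way up: at 26% of the stretch of the path in which the bonds change the electronic energy at B3LYP-D3(BJ)/def2-SVP in the gas phase is 40.5 kcal/mol above the minimum at the reactant end of the path, with C5-C4 at 1.91 Å (bond order 0.71), C3-C4 at 1.78 Å (0.78). Next we want the top of the profile, and there we find a barrier in electronic energy above the minimum at the reactant end of the path at B3LYP-D3(BJ)/def2-SVP in the gas phase that comes to 54.6 kcal/mol. Beside it, on the same geometries, stands a barrier in electronic energy above the minimum at the reactant end of the path at ωB97M-V/def2-TZVP//B3LYP-D3(BJ)/def2-SVP in the gas phase that comes to 56.4 kcal/mol. On the height, the blind forecast of 48.0 kcal/mol for the barrier in electronic energy above the minimum at the reactant end of the path at B3LYP-D3(BJ)/def2-SVP in the gas phase came out 6.6 kcal/mol too low.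

Where along the bond changes does that top sit? The blind forecast that the transition state would be central holds: judged by how far the bond changes have come, the transition state is central.

Beyond the top we look again at how C4 stands to its two former neighbours: at 75% of the stretch of the path in which the bonds change the electronic energy at B3LYP-D3(BJ)/def2-SVP in the gas phase is 47.8 kcal/mol above the minimum at the reactant end of the path, with C5-C4 at 2.44 Å (bond order 0.14), C3-C4 at 2.34 Å (0.17).

Concerning the profile as a whole, the blind forecast that the path would run in one stage holds: the path has a single stage. As to the sequence of the two breaking bonds, the forecast that C5-C4 would change before C3-C4 along the path has the numbers leaning in its favour: they put C5-C4 ahead, though not by enough on every measure for a firm call.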